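Take the groups on the reacting atoms as they are drawn here: `CC[C:1](C1CC1)=[O+:3][BH-:6](C)C>>CC[C@@H:1](C1CC1)[O:3][B:6](C)C`. As drawn, from left to right, this step is a hydride shift from boron to carbon in the Lewis adduct of a borane and a carbonyl compound. What does C1 carry on the left? An ethyl group, a cyclopropyl group and a double bond to O3, and you find no hydrogen on it. The cyclopropyl ring has three carbons, and you see it drawn unopened on both sides of the arrow. And what sits on B6? Two methyl groups, H6 and O3: four neighbours. The drawing puts a negative formal charge on B6 and a positive one on O3. The molecule as a whole is neutral: you are looking at dimethylborane and ethyl cyclopropyl ketone, joined through B6-O3.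

Which bonds have to change? H6 has to leave B6 and arrive on C1. The new bond H6-C1 forms, B6-H6 breaks, and C1-O3 drops to a single bond. B6-O3 is drawn as a single bond on both sides of the arrow.

What is new on the right? C1 now bears the former H6 beside its ethyl group, its cyclopropyl group and O3: four different groups, and the product is drawn with one definite configuration at C1. B6 has three neighbours, its two methyl groups and O3, and both formal charges are gone.

Counted from the reactant at its lowest located minimum: electronic energies, gas phase, geometries from B3LYP-D3(BJ)/def2-SVP throughout. From B3LYP-D3(BJ)/def2-SVP to B3LYP-D3(BJ)/def2-TZVP this step's barrier goes from 14.4 kcal/mol to 14.3 kcal/mol: by -0.1 kcal/mol. Of its class 30 steps are computed alike: for them that move has a median of -0.7 kcal/mol, and eight of ten lie between -1.2 kcal/mol and -0.4 kcal/mol: this step lies over the upper end of that span. In eight of ten or more of these steps the class's median, added to the barrier at B3LYP-D3(BJ)/def2-SVP, gave the barrier at B3LYP-D3(BJ)/def2-TZVP to within 0.5 kcal/mol: on a next step of the class computed alike allow for that much. On this step itself 14.4 kcal/mol with the median added gives 13.7 kcal/mol, 0.6 kcal/mol from the 14.3 kcal/mol at B3LYP-D3(BJ)/def2-TZVP: outside that allowance.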